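`C[C:6]([C-:1](C#N)[N+:5](Cc1ccccc1)=[CH2:7])=[O:2]`

In the reactant, five atoms form an open chain, O2, C6, C1, N5 and C7, and the groups on them can be read off the drawing. C1 bears the formal negative charge and the cyano group. C6, its neighbour, bears the methyl group and is the carbon of the carbonyl group, with O2 as its oxygen. N5 bears the formal positive charge and the benzyl group. C7 is a methylene end, double-bonded to N5. The reaction as drawn is `C[C:6]([C-:1](C#N)[N+:5](Cc1ccccc1)=[CH2:7])=[O:2]>>C[C:6]1=[C:1](C#N)[N:5](Cc2ccccc2)[CH2:7][O:2]1`.

The step drawn here, read from left to right, is a ring closure of an acyl azomethine ylide to a 4-oxazoline.

Which bonds must change can be read from the same drawing. C7-O2 forms and closes a ring, and the ring of the product has five atoms: O2, C6, C1, N5 and C7. In the same step, C1-C6 rises to a double bond, N5-C7 drops to a single bond and C6-O2 drops to a single bond. The cyano, methyl and benzyl groups stay on their atoms, and the product carries no formal charges.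

The saddle point of this step and the minima on both sides were optimised at B3LYP-D3(BJ)/def2-SVP in the gas phase. Every other level here is a single point on those geometries. Two questions are open. How high is the barrier at the level of the geometry? What do the other levels give on these structures?

Unless the sentence names something else, read every energy as electronic energy at B3LYP-D3(BJ)/def2-SVP in the gas phase and every barrier as measured from the reactant at its lowest located minimum. For the structures as optimised, the calculation arrives at a 7.6 kcal/mol barrier above the reactant at its lowest located minimum, in electronic energy at B3LYP-D3(BJ)/def2-SVP in the gas phase. A first single point on these structures returns an 8.4 kcal/mol barrier above the reactant at its lowest located minimum, in electronic energy at M06-2X/6-311+G(d,p)//B3LYP-D3(BJ)/def2-SVP in the gas phase. A second single point yields an 8.8 kcal/mol barrier above the reactant at its lowest located minimum, in electronic energy at M06-2X/def2-TZVP//B3LYP-D3(BJ)/def2-SVP in the gas phase. The third comes out with a 6.9 kcal/mol barrier above the reactant at its lowest located minimum, in electronic energy at ωB97X-D/def2-TZVP//B3LYP-D3(BJ)/def2-SVP in the gas phase.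

Now the reaction energies, taken in the same order of levels. The optimised structures give a reaction energy that comes to -4.8 kcal/mol between the reactant and the product, each at its lowest located minimum, in electronic energy at B3LYP-D3(BJ)/def2-SVP in the gas phase. The first single point returns a reaction energy that comes to -9.8 kcal/mol between the reactant and the product, each at its lowest located minimum, in electronic energy at M06-2X/6-311+G(d,p)//B3LYP-D3(BJ)/def2-SVP in the gas phase. The second yields a reaction energy that comes to -9.8 kcal/mol between the reactant and the product, each at its lowest located minimum, in electronic energy at M06-2X/def2-TZVP//B3LYP-D3(BJ)/def2-SVP in the gas phase. The third comes out with a reaction energy that comes to -9.8 kcal/mol between the reactant and the product, each at its lowest located minimum, in electronic energy at ωB97X-D/def2-TZVP//B3LYP-D3(BJ)/def2-SVP in the gas phase.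

How far does each single point stand from the level of the geometry for the barrier of this ring closure? For the first of them, in electronic energy in the gas phase, the change from B3LYP-D3(BJ)/def2-SVP to M06-2X/6-311+G(d,p)//B3LYP-D3(BJ)/def2-SVP moves the barrier, counted from the reactant at its lowest located minimum, by 0.8 kcal/mol: the two values count as about the same. For the second, in electronic energy in the gas phase, the change from B3LYP-D3(BJ)/def2-SVP to M06-2X/def2-TZVP//B3LYP-D3(BJ)/def2-SVP raises the barrier, counted from the reactant at its lowest located minimum, by 1.2 kcal/mol. For the third, in electronic energy in the gas phase, the change from B3LYP-D3(BJ)/def2-SVP to ωB97X-D/def2-TZVP//B3LYP-D3(BJ)/def2-SVP moves the barrier, counted from the reactant at its lowest located minimum, by 0.7 kcal/mol: the two values count as about the same.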